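`CC(C)(C)C1([S@@H+:2][SiH2-:5])CC1>>CC(C)(C)C1([S:2][SiH3:5])CC1`

`c1ccc(C2([S@H+:2][SiH2-:5])CC2)cc1>>c1ccc(C2([S:2][SiH3:5])CC2)cc1`

The two reactions shown share their class: either one, taken from left to right as drawn, is a shift of a hydrogen from sulfur to silicon in the Lewis adduct of a silylene with a single thiol molecule, the second half of the insertion into the S-H bond, computed in the gas phase.

Same in both reactions: a three-membered carbon ring, with one ring carbon carrying a sulfur and one further group. That sulfur is S2, and it is joined to silicon Si5 on both sides of the arrow. Now the two ends, which read alike for the tert-butyl member and the phenyl member. On the left-hand side, S2 carries H2 and a positive formal charge, while Si5 carries two hydrogens and a negative formal charge. On the right-hand side, S2 and Si5 are both neutral, S2 has lost its hydrogen, and Si5 carries three hydrogens, the former H2 among them. Bond changes, for both members at once: Si5-H2 is a new bond on the right-hand side, and S2-H2 is lost. The one changed group is the tert-butyl group in the tert-butyl member and the phenyl group in the phenyl member. It is attached to the ring carbon, and that carbon is the direct neighbour of S2. The group therefore sits one atom further off from S2, on the left-hand side and on the right-hand side alike.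

Lower means more negative or less positive, and a lower member is named only where the two differ by more than 1.0 kcal/mol; only the kind of energy changes; level and medium stay B3LYP-D3(BJ)/def2-SVP and the gas phase; the structures of reactants and products were optimised once, at B3LYP-D3(BJ)/def2-SVP, and their harmonic frequencies come from that level too; right-hand side less left-hand side, taken between the reactant and the product, each at its lowest located minimum: that is either member's reaction energy; the zero-point-corrected energy of a molecule is its electronic energy together with what its harmonic vibrations hold at absolute zero.

In electronic energy, -42.0 kcal/mol is computed as the reaction energy of the tert-butyl member, -44.1 kcal/mol as that of the phenyl member; the phenyl member's reaction energy is the lower of the two, by 2.1 kcal/mol.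

The reaction energies in the zero-point-corrected energy are -41.3 kcal/mol (the tert-butyl member) and -43.3 kcal/mol (the phenyl member): a difference of 2.0 kcal/mol, and the phenyl member lies lower.

The difference, the phenyl member's reaction energy less the tert-butyl member's, is itself a reaction energy: that of a formal exchange, the phenyl member's reaction run forwards and the tert-butyl member's run backwards.

The shifts from electronic energy to the zero-point-corrected energy are +0.7 kcal/mol (the tert-butyl member) and +0.8 kcal/mol (the phenyl member); that takes the difference from -2.1 kcal/mol to -2.0 kcal/mol: a change of 0.1 kcal/mol.

The count for this class covers 123 pairs built from 117 reactions: 0.1 kcal/mol is the median size of a difference's change, 0.8 kcal/mol that of a reaction energy's shift; in eight pairs out of ten the change is 0.2 kcal/mol or less; 60 pairs can be ranked in electronic energy, and in the zero-point-corrected energy the ranking is unchanged in 54, reversed in none and lost, as too close, in 6; this pair was itself counted for the class.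

Given a further pair from this class, the difference in the zero-point-corrected energy can be put equal to the one in electronic energy, a rule that is off by 0.2 kcal/mol or less eight times out of ten; the ranking is kept in 54 of 60 ranked pairs; single reaction energies are shifted at least twice as much, 0.8 kcal/mol against 0.1 kcal/mol in the median; whether the harmonic treatment is right in itself, these counts do not say.

The rule, applied to this pair, misses by 0.1 kcal/mol, within the 0.2 kcal/mol allowed; and the phenyl member keeps the lower reaction energy from electronic energy to the zero-point-corrected energy.

How often such an estimate holds was counted on some computed cases of the class; for further cases it may hold less often.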